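The question is how high the barrier of this step is, and how that number shifts with the kind of energy, the level and the medium. In `CCC(=O)c1cccc([C:7]#[N+:8][S-:5])c1.Cl[C:9]#[CH:3]>>CCC(=O)c1cccc(-[c:7]2[n:8][s:5][cH:3][c:9]2Cl)c1`, C7 carries an aryl ring with a propanoyl group meta to it, and N8 links C7 to S5, which bears the formal negative charge. C9 carries the chlorine and C3 carries a hydrogen, and these two carbons are the ends of a triple bond. Two bonds form, C7-C9 and S5-C3. The product holds a five-membered ring of three carbons, one nitrogen and one sulfur.

The step drawn here, read from left to right, is a 1,3-dipolar cycloaddition of a nitrile sulfide to an alkyne.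

The forecaster reasoned that a weak carbon-sulfur bond of the dipole would make the approach to the alkyne easy, but that premise is mistaken, as the dipole's sulfur is bonded only to nitrogen. The forecaster expected the chlorine to polarize the triple bond so that C7 would attack C9. The forecaster judged that the propanoyl group would do little to the barrier. From these structures one would expect a low barrier. The forecaster argued that two strong new sigma bonds would replace an alkyne pi bond and a weak carbon-sulfur pi system, but was again mistaken about the dipole, which as drawn gives up a carbon-nitrogen pi bond. It reasoned that the instability of the dipole would push the step strongly downhill.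

Barriers are counted from the separated molecules; unless something else is named they are given in electronic energy, in the gas phase, at ωB97M-V/def2-TZVP//B3LYP-D3(BJ)/def2-SVP. The calculation arrives at a barrier of 11.8 kcal/mol in electronic energy above the separated molecules at ωB97M-V/def2-TZVP//B3LYP-D3(BJ)/def2-SVP in the gas phase. The blind forecast of 9.0 kcal/mol for the barrier in electronic energy above the separated molecules at ωB97M-V/def2-TZVP//B3LYP-D3(BJ)/def2-SVP in the gas phase came out 2.8 kcal/mol too low.

Other kinds of energy start from this bare value. Zero-point energy comes in first, with a barrier of 12.2 kcal/mol in electronic energy with zero-point energy above the separated molecules at ωB97M-V/def2-TZVP//B3LYP-D3(BJ)/def2-SVP in the gas phase. The enthalpy of activation is the difference in enthalpy between the saddle point and the separated molecules, with zero-point and thermal energy included. Enthalpy itself comes to a barrier of 11.8 kcal/mol in enthalpy above the separated molecules at ωB97M-V/def2-TZVP//B3LYP-D3(BJ)/def2-SVP in the gas phase. Going from electronic energy to enthalpy at B3LYP-D3(BJ)/def2-SVP in the gas phase moves the barrier, counted from the separated molecules, by 0.0 kcal/mol, which counts as about the same. Free energy is the next kind, and the harmonic treatment gives a barrier of 23.1 kcal/mol in free energy (harmonic, 1 atm) above the separated molecules at ωB97M-V/def2-TZVP//B3LYP-D3(BJ)/def2-SVP in the gas phase. Going from electronic energy to free energy (harmonic, 1 atm) at B3LYP-D3(BJ)/def2-SVP in the gas phase raises the barrier, counted from the separated molecules, by 11.3 kcal/mol. Changing the standard state leads to a barrier of 21.2 kcal/mol in free energy (harmonic, 1 M) above the separated molecules at ωB97M-V/def2-TZVP//B3LYP-D3(BJ)/def2-SVP in the gas phase. The low modes are treated next, which brings a barrier of 23.9 kcal/mol in free energy (low modes after Grimme, 1 atm) above the separated molecules at ωB97M-V/def2-TZVP//B3LYP-D3(BJ)/def2-SVP in the gas phase. The same treatment at the other standard state brings a barrier of 22.0 kcal/mol in free energy (low modes after Grimme, 1 M) above the separated molecules at ωB97M-V/def2-TZVP//B3LYP-D3(BJ)/def2-SVP in the gas phase.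

The structures can also stay fixed while the method changes. Keeping the structures of the saddle point and of the minima on both sides as B3LYP-D3(BJ)/def2-SVP gave them, the barrier in electronic energy above the separated molecules in the gas phase is 7.6 kcal/mol at B3LYP-D3(BJ)/def2-SVP, 12.5 kcal/mol at M06-2X/6-31G(d), 11.8 kcal/mol at ωB97X-D/def2-SVP and 11.8 kcal/mol at ωB97M-V/def2-TZVP. In electronic energy in the gas phase, the change from B3LYP-D3(BJ)/def2-SVP to M06-2X/6-31G(d)//B3LYP-D3(BJ)/def2-SVP raises the barrier, counted from the separated molecules, by 4.8 kcal/mol. Next to that stands a range-separated comparison: in electronic energy in the gas phase, the change from B3LYP-D3(BJ)/def2-SVP to ωB97X-D/def2-SVP//B3LYP-D3(BJ)/def2-SVP raises the barrier, counted from the separated molecules, by 4.1 kcal/mol.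

The solvent shifts come last. Going from the gas phase to a conductor-like polarizable continuum model of toluene at B3LYP-D3(BJ)/def2-SVP, in electronic energy, raises the barrier, counted from the separated molecules, by 1.3 kcal/mol, and going from the gas phase to the SMD (solvation model based on density) continuum model of toluene at B3LYP-D3(BJ)/def2-SVP, in electronic energy, raises the barrier, counted from the separated molecules, by 1.8 kcal/mol. Then going from the gas phase to a conductor-like polarizable continuum model of acetonitrile at B3LYP-D3(BJ)/def2-SVP, in electronic energy, raises the barrier, counted from the separated molecules, by 2.5 kcal/mol, and going from the gas phase to the SMD (solvation model based on density) continuum model of acetonitrile at B3LYP-D3(BJ)/def2-SVP, in electronic energy, raises the barrier, counted from the separated molecules, by 2.4 kcal/mol.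

What remains is where the step leads. The step has a reaction energy of -85.0 kcal/mol in electronic energy between the minima at the two ends of the path at ωB97M-V/def2-TZVP//B3LYP-D3(BJ)/def2-SVP in the gas phase. Its geometry level gives a reaction energy of -76.4 kcal/mol in electronic energy between the minima at the two ends of the path at B3LYP-D3(BJ)/def2-SVP in the gas phase. The two sides show a reaction energy of -91.6 kcal/mol in electronic energy between the separate, relaxed molecules of the two sides at ωB97M-V/def2-TZVP//B3LYP-D3(BJ)/def2-SVP in the gas phase. The blind forecast of -78.0 kcal/mol for the reaction energy in electronic energy between the separate, relaxed molecules of the two sides at ωB97M-V/def2-TZVP//B3LYP-D3(BJ)/def2-SVP in the gas phase came out 13.6 kcal/mol too high.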